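`N#C[C:4]([CH:6]=[CH2:5])=[CH2:2].C[C:7](c1ccccc1)=[S:3]>>C[C@@:7]1(c2ccccc2)[CH2:2][C:4](C#N)=[CH:6][CH2:5][S:3]1`

`O=C[C:4]([CH:6]=[CH2:5])=[CH2:2].C[C:7](c1ccccc1)=[S:3]>>C[C@:7]1(c2ccccc2)[CH2:2][C:4](C=O)=[CH:6][CH2:5][S:3]1`

Read from left to right, both reactions drawn here are of one class: each is a hetero-Diels-Alder reaction of a diene with a thiocarbonyl compound.

The single change between the two structures is the group on C4: a cyano group in the cyano member, a formyl group in the formyl member. The rest of the drawing is common to both, apart from the configuration drawn at C7 in the products, which is arbitrary, since each reaction gives both enantiomers. Each diene is a chain of four carbons running C2, C4, C6, C5, with methylene ends at C2 and C5 and double bonds at C2-C4 and C6-C5. The partner in both reactions is the same thiocarbonyl compound, in which C7 carries a methyl group and a phenyl group and is doubly bonded to S3.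

Two bonds form in each reaction: C2-C7 joins one end of the diene to the carbon of the partner, and C5-S3 joins the other end to the sulfur. No bond is drawn as breaking outright. C7-S3 drops to a single bond, C2-C4 and C6-C5 each drop to a single bond, and C4-C6 rises to a double bond.

The varied group sits on C4, an inner carbon of the diene. C4 is neither of the atoms at which a new bond forms; it stands directly next to C2, which forms C2-C7, and is separated from C5 by C6.

Each product is a ring of six atoms running S3, C5, C6, C4, C2, C7. Its one ring double bond is C4-C6, the cyano or formyl group stays on C4, and C7 carries the methyl and phenyl groups beside the ring sulfur.

The two barriers have the same kind of zero: the separated molecules; no structure is optimised anew in the solvent model: the geometries are the gas-phase ones; a gap is called only where it is larger than 1.0 kcal/mol; electronic energy and the level B3LYP-D3(BJ)/def2-SVP apply to every barrier here.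

The cyano member comes to a barrier of 6.7 kcal/mol in the gas phase, the formyl member to one of 5.1 kcal/mol; the formyl member's is the lower by 1.6 kcal/mol.

The cyano member's barrier stands at 7.5 kcal/mol and the formyl member's at 6.1 kcal/mol in a conductor-like polarizable continuum model of acetonitrile; between the two lies a gap of 1.4 kcal/mol, the formyl member being the lower.

Between the gas phase and the conductor-like model of acetonitrile the two barriers move by +0.8 kcal/mol (the cyano member) and +1.0 kcal/mol (the formyl member); taken as the formyl member's barrier less the cyano member's, the gap is -1.6 kcal/mol in the gas phase and -1.4 kcal/mol in the conductor-like model of acetonitrile, a move of 0.2 kcal/mol.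

Over 80 counted pairs, made of 107 reactions of this class, 0.8 kcal/mol is the median size of a barrier's move and 0.4 kcal/mol that of a gap's; eight of ten gaps move by 0.7 kcal/mol or less; 57 of the pairs have a gap that is called in the gas phase: in the conductor-like model of acetonitrile the order is kept in 55 of these, turned round in none and too close to call in 2; the class's count takes in this pair too.

Turning to a further pair of the class, the gap in the gas phase stands for the gap in the conductor-like model of acetonitrile, give or take 0.7 kcal/mol in eight cases of ten; the barriers themselves move at least twice as far: 0.8 kcal/mol in the median against 0.4 kcal/mol; these numbers are on the change of medium alone, not on how true the continuum model is.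

This pair's own move of the gap, 0.2 kcal/mol, lies within the 0.7 kcal/mol that covers eight cases of ten; the order of the two holds, with the formyl member the lower in the gas phase as in the conductor-like model of acetonitrile.

How often such an estimate holds was counted on some computed cases of the class; for further cases it may hold less often.

The members are compared by their exo transition states, and the endo ones are left out.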